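`C[Si](C)(C)O[CH2:4][C:5](=[O:2])[N-:9][Br:8]`

What sits around the reacting atoms before anything moves? N9 bears a bromine, Br8, and the formal negative charge, and it is bonded to the carbonyl carbon C5, whose oxygen is O2. On its other side C5 holds the methylene carbon C4, and C4 carries an oxygen that leads on to a trimethylsilyl group. The step to be examined is drawn as `C[Si](C)(C)O[CH2:4][C:5](=[O:2])[N-:9][Br:8]>>C[Si](C)(C)O[CH2:4][N:9]=[C:5]=[O:2].[Br-:8]`.

The step drawn here, read from left to right, is a Hofmann rearrangement of an N-haloamide anion to an isocyanate and a halide ion.

What must change to get from left to right? Comparing the two sides, C4-N9 forms, C4-C5 breaks and N9-Br8 breaks, so the methylene carbon ends up on N9 and bromine leaves as an ion. C5-N9 rises to a double bond in the same step.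

How high a barrier should that cost, judged from the structures alone? The forecaster reasoned that the oxygen on C4 would donate electron density to the migrating carbon. It expected this group to migrate more readily than a plain alkyl chain. The forecaster thought that the departing bromide would be well solvated and that this would lower the barrier. And how far should the energy fall by the end? The forecaster argued that a weak nitrogen-bromine bond and a carbon-carbon single bond would be traded for a strong carbon-nitrogen bond in the isocyanate plus a solvated halide ion. Such a trade should leave the step downhill.

Those are expectations, and a number can speak to them only once its terms are stated. Which energy is meant, counted from where, and on which geometries?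

Energies are given in electronic energy at ωB97M-V/def2-TZVP//B3LYP-D3(BJ)/ma-def2-SVP (with p functions on hydrogen) in a conductor-like polarizable continuum model of water, unless something else is named, and a barrier is counted from the reactant at its lowest located minimum; the geometries were optimised in that medium too.

How high, then, is the saddle point? The calculation finds an 18.7 kcal/mol barrier in electronic energy above the reactant at its lowest located minimum at ωB97M-V/def2-TZVP//B3LYP-D3(BJ)/ma-def2-SVP (with p functions on hydrogen) in a conductor-like polarizable continuum model of water. The blind forecast of 17.0 kcal/mol for the barrier in electronic energy above the reactant at its lowest located minimum at ωB97M-V/def2-TZVP//B3LYP-D3(BJ)/ma-def2-SVP (with p functions on hydrogen) in a conductor-like polarizable continuum model of water lies 1.7 kcal/mol under the calculated value and counts as a hit.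

One level is one answer, though. What happens to the figure when the geometries stay fixed and only the level changes? With the saddle point and the minima on both sides kept as optimised at B3LYP-D3(BJ)/ma-def2-SVP (with p functions on hydrogen), the barrier in electronic energy above the reactant at its lowest located minimum in a conductor-like polarizable continuum model of water comes to 13.5 kcal/mol at B3LYP-D3(BJ)/ma-def2-SVP (with p functions on hydrogen), 12.5 kcal/mol at B3LYP-D3(BJ)/def2-TZVP, 18.2 kcal/mol at M06-2X/def2-TZVP, 15.8 kcal/mol at PBE0-D3(BJ)/def2-TZVP and 18.7 kcal/mol at ωB97M-V/def2-TZVP.

Where does the step lead, and between which two states is the energy taken? The step has a reaction energy of -44.2 kcal/mol in electronic energy between the minima at the two ends of the path at ωB97M-V/def2-TZVP//B3LYP-D3(BJ)/ma-def2-SVP (with p functions on hydrogen) in a conductor-like polarizable continuum model of water. The calculation also holds a reaction energy of -46.4 kcal/mol in electronic energy between the minima at the two ends of the path at B3LYP-D3(BJ)/ma-def2-SVP (with p functions on hydrogen) in a conductor-like polarizable continuum model of water. Separation brings a reaction energy of -40.0 kcal/mol in electronic energy between the separate, relaxed molecules of the two sides at ωB97M-V/def2-TZVP//B3LYP-D3(BJ)/ma-def2-SVP (with p functions on hydrogen) in a conductor-like polarizable continuum model of water. The blind forecast of -38.0 kcal/mol for the reaction energy in electronic energy between the separate, relaxed molecules of the two sides at ωB97M-V/def2-TZVP//B3LYP-D3(BJ)/ma-def2-SVP (with p functions on hydrogen) in a conductor-like polarizable continuum model of water lies 2.0 kcal/mol over the calculated value and counts as a hit.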